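`[CH2:1]=[CH:7][CH:5]=[O:9].C1C[CH:6]=[CH:4]1`

The ring of reacting atoms at the saddle point has six members, C1, C7, C5, O9, C6 and C4, and they come from the two molecules of `[CH2:1]=[CH:7][CH:5]=[O:9].C1C[CH:6]=[CH:4]1>>C1C[C@H:6]2[O:9][CH:5]=[CH:7][CH2:1][C@@H:4]12`. The step drawn here, read from left to right, is a hetero-Diels-Alder reaction of a heterodiene with an alkene. The heterodiene `[CH2:1]=[CH:7][CH:5]=[O:9]` is a chain of four heavy atoms: the methylene end C1 is double-bonded to C7, C7 is singly bonded to C5, and C5, an aldehyde carbon with one hydrogen, is double-bonded to O9. The alkene `[CH:6]1=[CH:4]CC1` is cyclobutene: C4 and C6 each bear one hydrogen, and two methylene groups complete its four-membered ring. Two bonds form, C1-C4 and O9-C6. C1-C7 drops to a single bond, C5-O9 drops to a single bond, C4-C6 drops to a single bond, and C7-C5 rises to a double bond. The product `[CH:7]1=[CH:5][O:9][C@@H:6]2CC[C@@H:4]2[CH2:1]1` holds a new oxygen-containing ring fused to the four-membered ring, with O9 as an ether oxygen and C4 and C6 as stereocentres. Both barriers count from the separated molecules, at B3LYP-D3(BJ)/def2-SVP, with geometries and harmonic frequencies of that level, as ideal gases at 298.15 K and 1 atm each; in this class two molecules meet at the saddle point. Three terms lead from the electronic barrier to the free energy of activation: zero-point energy, thermal enthalpy, and minus the temperature times the entropy, each as a change. In free energy the barrier of this step reads 28.3 kcal/mol, in electronic energy 13.9 kcal/mol: they differ by the correction, +14.4 kcal/mol. By itself the entropy term is +13.5 kcal/mol: two molecules that moved freely are one unit at the saddle point, and that motion is now vibration. 153 of this class's steps give a median correction of +14.6 kcal/mol; their middle four fifths span +13.8 kcal/mol to +15.5 kcal/mol; the step told here lies inside that range. The rule to carry over: electronic barrier plus 14.6 kcal/mol gives the barrier in free energy, within 0.9 kcal/mol for at least four in five counted steps. For this step the sum is 28.5 kcal/mol, the computed barrier 28.3 kcal/mol: a gap of 0.2 kcal/mol, inside the margin.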